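Which bonds change in `CC[N-:7]/[N+:2](C)=[N:3]/C.C1[CH:4]=[CH:9]1>>CC[N:7]1[N:2](C)[N:3](C)[C@@H:4]2C[C@H:9]12`, and what does the step cost?

Start with the groups on the reacting atoms. N7 carries an ethyl group and a formal negative charge. N2, in the middle, carries a methyl group and a formal positive charge, and N3 carries a methyl group. C4 and C9 are the two alkene carbons of a three-membered ring, each with one hydrogen, and a methylene group is bonded to both. Partner A is `CC[N-:7]/[N+:2](C)=[N:3]/C`, which bears N2, N3 and N7, and partner B is `[CH:9]1=[CH:4]C1`, which bears C4 and C9.

As drawn, from left to right, this step is a 1,3-dipolar cycloaddition of an azimine to an alkene.

Two bonds have to form, N3-C4 and N7-C9. The C4-C9 double bond drops to a single bond, and N3-N2 drops to a single bond as well. The product holds a five-membered ring of N7, N2, N3, C4 and C9, fused to the three-membered ring.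

What would one predict from the drawing alone? One would expect the bent double bond of the small ring to react readily. The forecaster reasoned that C4 and C9 would give back energy on turning tetrahedral. It expected a barrier below that of an ordinary alkene. The forecaster reasoned that N7 would be the more nucleophilic end, since it bears the formal negative charge. It expected N7-C9 to run ahead of N3-C4 at the transition state, with the shorter length of the two.

Now to the transition state itself. The structure is endo, with a single imaginary frequency of 368i cm-1. The optimised geometry has N3-C4 at 2.14 Å and N7-C9 at 2.26 Å at the transition state. The forecast of 2.30 Å for N3-C4 was 0.16 Å too long. As for the other distance, the forecast of 2.15 Å for N7-C9 was 0.11 Å too short, which counts as a hit.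

Lengths give one view of this point, and bond orders give another. By bond order is meant the Wiberg bond order in the IAO basis, at B3LYP-D3(BJ)/def2-SVP. In this structure, the bond order of N3-C4 at the transition state, 0.35, and that of N7-C9, 0.31, are about the same. The two drawn double bonds show a C4-C9 bond order of 1.54 at the transition state and an N3-N2 bond order of 1.29. N3-C4 stands at 34% of its change in bond order, and N7-C9 stands at 30% of its change in bond order. The blind forecast that N7-C9 would be further along than N3-C4 at the transition state does not hold: N3-C4 and N7-C9 are about equally far along at the transition state.

Where on the path does this point lie? The two forming bonds have made 32% of their change in bond order on average at the transition state, and this is an early transition state. The path has a single stage.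

How high is the climb? Unless something else is named, an energy here is an electronic energy at ωB97M-V/def2-TZVP on geometries from B3LYP-D3(BJ)/def2-SVP in the gas phase, and a barrier is counted from the separated molecules. The calculation gives a 12.1 kcal/mol barrier in electronic energy above the separated molecules at ωB97M-V/def2-TZVP//B3LYP-D3(BJ)/def2-SVP in the gas phase. The blind forecast of 13.0 kcal/mol for the barrier in electronic energy above the separated molecules at ωB97M-V/def2-TZVP//B3LYP-D3(BJ)/def2-SVP in the gas phase was 0.9 kcal/mol too high, which counts as a hit.

What does it cost to bend each partner into shape? The 13.0 kcal/mol of electronic energy to distort partner A, the 7.6 kcal/mol of electronic energy to distort partner B and the electronic interaction energy of -13.0 kcal/mol between them add up to the barrier of 7.6 kcal/mol in electronic energy above the separated molecules at B3LYP-D3(BJ)/def2-SVP in the gas phase.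

Which pair of frontier orbitals lies closer in energy? The gap from the HOMO of partner B to the LUMO of partner A at B3LYP-D3(BJ)/def2-SVP, 6.3 eV, is larger than the gap from the HOMO of partner A to the LUMO of partner B at B3LYP-D3(BJ)/def2-SVP, 5.7 eV.

And where does the step end? The closed ring comes with a reaction energy in electronic energy between the separate, relaxed molecules of the two sides at ωB97M-V/def2-TZVP//B3LYP-D3(BJ)/def2-SVP in the gas phase that comes to -58.3 kcal/mol.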